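Which bonds does the step between the two molecules below make, and which does it lose?

On the ketene side, `O=[C:7]=[CH:6]Cl`, chlorine sits on C6, and its neighbour C7 carries the oxygen of the ketene group. On the alkene side, `C1CO[CH:2]=[CH:9]C1`, the ring oxygen sits on C2, a ring methylene group sits on C9, and the double bond C9-C2 lies inside a six-membered ring. The product side is one molecule, `O=[C:7]1[C@@H:6](Cl)[C@@H:2]2OCCC[C@H:9]12`. As drawn, from left to right, this step is a [2+2] cycloaddition of a ketene with an alkene to a cyclobutanone.

Two bonds are new on the product side. C6-C2 forms between the chlorine-bearing carbon of the ketene and the oxygen-bearing carbon of the ring. C7-C9 forms between the central ketene carbon and the alkene carbon bearing the methylene group. Of the two ways of pairing these four carbons, the drawing shows this one. No bond breaks outright as drawn: C6-C7 drops to a single bond, and C9-C2 drops to a single bond. The new four-membered ring consists of C6, C2, C9 and C7, and it shares C2-C9 with the six-membered ring. C7 stands in that new ring as a ketone carbon, with its oxygen outside the ring. The product is drawn with a defined configuration at C6, C2 and C9.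

Each reaction energy is the difference between the separate, relaxed molecules of the two sides: what the product side has, less what the reactant side has; throughout this class two molecules become one; the geometries, the harmonic frequencies and the energies all come from one level, B3LYP-D3(BJ)/def2-SVP in the gas phase. The correction of this step is +3.6 kcal/mol: its reaction energy is -30.6 kcal/mol in electronic energy and -27.0 kcal/mol with zero-point energy. Every vibration keeps some energy even at absolute zero, its zero-point energy; one molecule made from two has more vibrations than the two had together. Class aside, over 22,029 computed steps in which two molecules become one, none larger than 28 non-hydrogen atoms, the correction has a median of +4.5 kcal/mol, and four in five lie between +3.4 kcal/mol and +5.6 kcal/mol; where no class is known, add 4.5 kcal/mol to the electronic reaction energy and keep a margin of 1.1 kcal/mol. That count is mostly of cycloadditions, though, and a whole class of any kind can lie outside its margin. +4.1 kcal/mol is the median correction of 85 counted steps of this one class; four in five of them lie from +3.5 kcal/mol to +5.0 kcal/mol; this step lies inside that range. For a further step of the class: add 4.1 kcal/mol to its electronic reaction energy to obtain the one with zero-point energy; margin 0.9 kcal/mol, that range's farthest reach from its median; the two margins come from how far the corrections scatter; the error of the level itself is in neither. On this step, by the count of molecules alone, -30.6 kcal/mol plus 4.5 kcal/mol gives -26.1 kcal/mol, 0.9 kcal/mol from the computed -27.0 kcal/mol: inside the count's margin of 1.1 kcal/mol. The class's rule yields -30.6 kcal/mol plus 4.1 kcal/mol, that is -26.5 kcal/mol, and leaves 0.5 kcal/mol to the computed -27.0 kcal/mol: inside the class's margin of 0.9 kcal/mol; here the class's rule comes nearer.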